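Student: If a paper quotes one barrier for this rearrangement, how does that number differ from level to level?

Tutor: Let us start from the molecule, `C[N:6]([CH2:1][CH:4]=[CH2:8])[C:2](C#N)=[CH2:3]`. The nitrogen N6 carries three carbon groups: a methyl group, an allyl chain that begins at the methylene C1 and continues through C4 to the terminal methylene C8, and the vinyl carbon C2. That carbon C2 bears a cyano group and is doubly bonded to the terminal methylene C3. Counting along the chain, C3, C2, N6, C1, C4 and C8 lie in a row, with a double bond at each end of it.

Now look at the product, `C/[N:6]=[C:2](\C#N)[CH2:3][CH2:8][CH:4]=[CH2:1]`. The two terminal carbons have been joined: C3-C8 forms. The link between nitrogen and the allyl chain is gone: N6-C1 breaks. The other four bonds of the row change places as single and double. C2-N6 rises to a double bond, and C1-C4 rises to a double bond. C3-C2 drops to a single bond, and C4-C8 drops to a single bond. The methyl group stays on N6 and the cyano group stays on C2 throughout. At the saddle point the reacting atoms form a ring of six atoms, in a boat shape.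

The saddle point and the minima on both sides of it were optimised at B3LYP-D3(BJ)/def2-SVP in the gas phase, and every other level is a single point on those structures. That leaves three things open. How high is the barrier at each level? What is the reaction energy at the geometry's own level? Which way, and by how much, does each other level shift the barrier?

One convention comes before any energy: what follows is electronic energy at B3LYP-D3(BJ)/def2-SVP in the gas phase wherever nothing else is named, with each barrier counted from the reactant at its lowest located minimum.

For the climb to the boat saddle point, keeping the structures of the saddle point and of the minima on both sides as B3LYP-D3(BJ)/def2-SVP gave them, the barrier in electronic energy above the reactant at its lowest located minimum in the gas phase is 36.8 kcal/mol at B3LYP-D3(BJ)/def2-SVP, 34.9 kcal/mol at B3LYP/6-31G(d), 40.9 kcal/mol at M06-2X/def2-TZVP, 38.7 kcal/mol at PBE0-D3(BJ)/def2-SVP, 41.2 kcal/mol at ωB97X-D/6-311+G(d,p) and 43.2 kcal/mol at ωB97X-D/def2-SVP.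

The reaction energy is a separate matter. For the change from the allyl amine to the imine, the calculation gives a reaction energy in electronic energy between the separate, relaxed molecules of the two sides at B3LYP-D3(BJ)/def2-SVP in the gas phase that comes to -5.9 kcal/mol.

Now the shifts, in the same order of levels. To begin, set against B3LYP-D3(BJ)/def2-SVP, B3LYP/6-31G(d)//B3LYP-D3(BJ)/def2-SVP lowers the barrier, counted from the reactant at its lowest located minimum, by 1.9 kcal/mol, both in electronic energy in the gas phase. Next, set against B3LYP-D3(BJ)/def2-SVP, M06-2X/def2-TZVP//B3LYP-D3(BJ)/def2-SVP raises the barrier, counted from the reactant at its lowest located minimum, by 4.1 kcal/mol, both in electronic energy in the gas phase. Then, set against B3LYP-D3(BJ)/def2-SVP, PBE0-D3(BJ)/def2-SVP//B3LYP-D3(BJ)/def2-SVP raises the barrier, counted from the reactant at its lowest located minimum, by 1.8 kcal/mol, both in electronic energy in the gas phase. With the following level, set against B3LYP-D3(BJ)/def2-SVP, ωB97X-D/6-311+G(d,p)//B3LYP-D3(BJ)/def2-SVP raises the barrier, counted from the reactant at its lowest located minimum, by 4.3 kcal/mol, both in electronic energy in the gas phase. Finally, set against B3LYP-D3(BJ)/def2-SVP, ωB97X-D/def2-SVP//B3LYP-D3(BJ)/def2-SVP raises the barrier, counted from the reactant at its lowest located minimum, by 6.4 kcal/mol, both in electronic energy in the gas phase.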